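Bonds to make and break in `[CH2:6]=[N+:4]=[N-:3].COC(=O)[C:7](OC(C)=O)=[CH2:8]>>COC(=O)[C@@:7]1(OC(C)=O)[CH2:6][N:4]=[N:3][CH2:8]1`: C6-C7 forms between the carbon end of the dipole and the substituted carbon of the alkene, N3-C8 forms between the terminal nitrogen and the methylene end of the alkene, C6-N4 drops to a single bond, C7-C8 drops to a single bond, and no bond breaks. One partner is diazomethane. Its C6 is a methylene carbon with two hydrogens and nothing else on it, doubly bonded to N4; N4 carries the formal plus charge, and N3, doubly bonded to N4, carries the formal minus charge. The other partner is an alkene with both of its substituents on the same carbon. Its C7 holds two groups, an acetoxy group bound through oxygen and a methyl ester group bound through its carbonyl carbon, while C8 holds two hydrogens. The product has a new ring of five atoms: C7, C6, N4, N3 and C8. Both nitrogens are neutral now, and C7 is a ring carbon with no hydrogen, drawn with a stereo mark only because the atom labels tell its two identical ring arms apart. C6 and C8 are ring methylenes, C6 sitting between C7 and N4, and C8 between C7 and N3.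

For this reaction's class there is a card (a summary in numbers, counted over reactions of one class), made from 30 reactions that we computed ourselves; as drawn, each is a 1,3-dipolar cycloaddition of a diazo compound to an alkene; without exception they pair a diazo compound with 1,1-dicyanoethene, N-allylmaleimide, or a monosubstituted or 1,1-disubstituted alkene; for each the path counted is the one that bonds the substituted carbon of the alkene to the carbon end of the dipole. Electronic energies throughout, at ωB97M-V/def2-TZVP//B3LYP-D3(BJ)/def2-SVP in the gas phase; barriers are measured from the separated molecules. Half of the card's barriers lie under 14.1 kcal/mol, half over it; the middle eight tenths reach from 9.1 kcal/mol to 20.5 kcal/mol. The card checks itself: one member is left out and estimated by the median of the rest, and so each in turn; the mean miss is 3.9 kcal/mol, and for 30% of the members the estimate comes within two kcal/mol. The estimate for this reaction is 14.2 kcal/mol: the median of the members beside it. The calculation on this reaction itself puts the barrier at 14.0 kcal/mol. This barrier lies inside the span in which eight of ten of the card's barriers lie. Estimate and calculation lie 0.2 kcal/mol apart, the estimate too high; on the mean the card errs by 3.9 kcal/mol, so this miss is the smaller. At the saddle point, for C6-C7 the card's middle eight tenths run from 2.26 Å to 2.42 Å, the card's estimate is 2.33 Å, the calculated length 2.24 Å; for N3-C8 the card's middle eight tenths run from 1.92 Å to 2.17 Å, the card's estimate is 2.09 Å, the calculated length 2.18 Å.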